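`CC(C)O[C:1](=[O:6])[CH:9]=[C:7]=[O:10].CO[C:3]#[CH:5]>>CO[c:3]1[o:6][c:1](OC(C)C)[cH:9][c:7](=[O:10])[cH:5]1`

`Fc1c(F)c(F)c([C:1]([CH:9]=[C:7]=[O:10])=[O:6])c(F)c1F.CO[C:3]#[CH:5]>>CO[c:3]1[o:6][c:1](-c2c(F)c(F)c(F)c(F)c2F)[cH:9][c:7](=[O:10])[cH:5]1`

Read from left to right, both reactions drawn here are of one class: each is a [4+2] cycloaddition of an alpha-oxoketene with an alkyne to a 4H-pyran-4-one.

Both reactions share their alkyne, methoxyacetylene, which carries the methoxy group on C3 and a hydrogen on C5. Both also share the reacting chain of the other molecule, an alpha-oxoketene: the carbonyl carbon C1 with its oxygen O6, the carbon C9 with its hydrogen, and the ketene carbon C7 with its oxygen O10. Two bonds form, O6-C3 and C7-C5, and none breaks in the drawing. They join the four chain atoms O6, C1, C9 and C7 to the two alkyne carbons, so a six-membered ring closes, with O6 as its one ring oxygen. Within that ring, C1-C9 rises to a double bond, O6-C1 drops to a single bond, C9-C7 drops to a single bond, and C3-C5 drops from a triple to a double bond.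

The one group that is changed stands on C1. In the isopropoxy member it is an isopropoxy group, bound through its oxygen, and the ketene partner is an ester. In the pentafluorophenyl member it is a pentafluorophenyl group, bound through a ring carbon, and the ketene partner is a ketone. C1 forms no new bond itself; it is the neighbour of O6, which does. The products are pyranones with the methoxy group on C3, the changed group on C1, hydrogens on C5 and C9, and O10 as the carbonyl oxygen on C7.

Two barriers that lie 1.0 kcal/mol or less apart count as too close to call; for either member a barrier is the height above the separated molecules; one set of geometries, from B3LYP-D3(BJ)/def2-SVP, serves both levels; the kind of energy and the medium stay the same throughout: electronic energy, in the gas phase.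

The isopropoxy member's barrier stands at 11.8 kcal/mol and the pentafluorophenyl member's at 8.1 kcal/mol at M06-2X/def2-TZVP; the pentafluorophenyl member's is the lower by 3.7 kcal/mol.

At ωB97M-V/def2-TZVP one finds a barrier of 11.3 kcal/mol for the isopropoxy member and of 7.7 kcal/mol for the pentafluorophenyl member: the pentafluorophenyl member has the lower one, by 3.6 kcal/mol.

With the change of level the isopropoxy member's barrier moves by -0.5 kcal/mol and the pentafluorophenyl member's by -0.4 kcal/mol; the gap between the two, counted as the pentafluorophenyl member's barrier less the isopropoxy member's, changes from -3.7 kcal/mol to -3.6 kcal/mol, by 0.1 kcal/mol.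

For the 333 pairs counted in this class, which 229 reactions make up, barriers move by 0.9 kcal/mol in the median, gaps by 0.3 kcal/mol, each taken without its sign; in eight of ten pairs the gap moves by 0.5 kcal/mol at most; counted over the 231 pairs whose gap is called at M06-2X/def2-TZVP: the same order at ωB97M-V/def2-TZVP in 212, the other order in none, too close to call in 19; this pair is one of those counted.

Where a further pair of the class comes in, the gap at M06-2X/def2-TZVP carries over to ωB97M-V/def2-TZVP as it is, within 0.5 kcal/mol in eight cases of ten; the barriers themselves move at least twice as far: 0.9 kcal/mol in the median against 0.3 kcal/mol; these numbers leave aside how near either level comes to the truth.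

This pair's own move of the gap, 0.1 kcal/mol, lies within the 0.5 kcal/mol of eight in ten; the pair's order holds: the pentafluorophenyl member has the lower barrier at M06-2X/def2-TZVP and at ωB97M-V/def2-TZVP.

How often such an estimate holds was counted on some computed cases of the class; for further cases it may hold less often.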